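What sits on the atoms that will react? The first molecule is the nitrile oxide `FC(F)(F)[C:7]#[N+:6][O-:1]`, a chain of C7, N6 and O1. C7 carries the trifluoromethyl group, N6 has the formal positive charge, and O1 is the bare end with the formal negative charge. The second molecule is `C[C:3](c1ccncc1)=[CH2:2]`, an alkene with two unlike ends. C2 is a methylene end with two hydrogens and nothing else. C3 carries a methyl group and a pyridine ring, attached through the ring carbon opposite the ring nitrogen.

What has to be known next is which atom meets which, and two pairings are possible. The substituted carbon at carbon path is `FC(F)(F)[C:7]#[N+:6][O-:1].C[C:3](c1ccncc1)=[CH2:2]>>C[C@:3]1(c2ccncc2)[C:7](C(F)(F)F)=[N:6][O:1][CH2:2]1`: here C7-C3 and O1-C2 form. The substituted carbon at oxygen path is `FC(F)(F)[C:7]#[N+:6][O-:1].C[C:3](c1ccncc1)=[CH2:2]>>C[C@:3]1(c2ccncc2)[O:1][N:6]=[C:7](C(F)(F)F)[CH2:2]1`: here C7-C2 and O1-C3 form. Each pairing closes a ring of five atoms from C2, C3, C7, N6 and O1. In one product C3 is bonded to C7 with its trifluoromethyl group, in the other to O1.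

What could be argued from the drawings alone? The forecaster reasoned that C3 would best stabilise developing positive character because its methyl group would donate and its ring would delocalize. The forecaster argued that the bare oxygen end would be the electron-rich and smaller terminus and should go to C3. It reasoned that C7 would be the most electrophilic site and should go to the open C2. The forecaster expected that the opposite pairing would set the trifluoromethyl group close to the methyl group and the ring on C3, and that the twisting to relieve this would cost orbital overlap. It thought that the larger orbital coefficient of the alkene would lie on C2. The forecaster expected that the substituted carbon at oxygen path would have the lower barrier, and it guessed a definite gap between the two.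

Energies are given in electronic energy at ωB97M-V/def2-TZVP//B3LYP-D3(BJ)/def2-SVP in the gas phase and a barrier is counted from the separated molecules, unless something else is named. The blind forecast that the substituted carbon at oxygen path would have the lower barrier holds: the barrier in electronic energy above the separated molecules at ωB97M-V/def2-TZVP//B3LYP-D3(BJ)/def2-SVP in the gas phase on the substituted carbon at oxygen path, 9.6 kcal/mol, is lower than that on the substituted carbon at carbon path, 13.1 kcal/mol. On the size of the separation, the blind forecast of 3.0 kcal/mol for the gap by which the substituted carbon at oxygen path would lie below the other, both barriers taken in electronic energy above the separated molecules at ωB97M-V/def2-TZVP//B3LYP-D3(BJ)/def2-SVP in the gas phase, came out 0.5 kcal/mol too small, which counts as a hit.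

What does the pair of barriers amount to for these two paths? The substituted carbon at oxygen path is favoured over the substituted carbon at carbon path, of the paths computed. Stated as one number, the barrier in electronic energy above the separated molecules at ωB97M-V/def2-TZVP//B3LYP-D3(BJ)/def2-SVP in the gas phase of the substituted carbon at carbon path lies 3.5 kcal/mol above that of the substituted carbon at oxygen path.

Do the products tell the two paths apart as well? The reaction energy in electronic energy between the separate, relaxed molecules of the two sides at ωB97M-V/def2-TZVP//B3LYP-D3(BJ)/def2-SVP in the gas phase on the substituted carbon at carbon path, -52.4 kcal/mol, is higher than that on the substituted carbon at oxygen path, -57.5 kcal/mol.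

The saddle points come next, and a measure of bond change is needed for them: the bond orders are of Wiberg's kind, in the IAO basis, at B3LYP-D3(BJ)/def2-SVP. Where along the way does each one stand? The transition state is early in both paths. Take the pair C7-C3 and O1-C2: C7-C3 has covered 30% of the way to its product bond order at the transition state of the substituted carbon at carbon path, and O1-C2 has covered 27% of the way to its product bond order. For the pair C7-C2 and O1-C3, C7-C2 has covered 29% of the way to its product bond order at the transition state of the substituted carbon at oxygen path, and O1-C3 has covered 15% of the way to its product bond order. How do the two saddle points compare once each pair is averaged? The mean share of their change in bond order that the two forming bonds have made at the transition state of the substituted carbon at carbon path, 28%, is larger than that at the transition state of the substituted carbon at oxygen path, 22%. And how evenly do the two new bonds grow on each path? The synchronicity at the transition state of the substituted carbon at carbon path, 0.95, is larger than that at the transition state of the substituted carbon at oxygen path, 0.68.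

One check remains: what becomes of the two barriers when the energies come from the method that built the geometries? The barrier in electronic energy above the separated molecules at B3LYP-D3(BJ)/def2-SVP in the gas phase on the substituted carbon at oxygen path, 3.6 kcal/mol, is lower than that on the substituted carbon at carbon path, 7.9 kcal/mol.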